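Take the structures as drawn: `COC(=O)[CH:7]=[N+:8]=[N-:2].Fc1ccccc1C[C:5]#[CH:1]>>COC(=O)[C@@H:7]1[N:8]=[N:2][C:5](Cc2ccccc2F)=[CH:1]1`. In the diazo compound the ester group sits on C7, which also carries one hydrogen and is joined to the nitrogen chain N8 and N2. In the alkyne, C1 is the terminal carbon with its hydrogen. C5 bears a methylene group, and that group is joined to a benzene ring with fluorine on the neighbouring ring carbon.

The step drawn here, read from left to right, is a 1,3-dipolar cycloaddition of a diazo compound to an alkyne.

Two bonds form, C7-C1 and N2-C5, and the product holds a five-membered ring of C7, N8, N2, C5 and C1. C7-N8 drops to a single bond. C1-C5, a triple bond as drawn, is a double bond in the product. At the saddle point the reacting atoms form a ring of five atoms, and the ester carbonyl group is s-trans to the C7-N8 bond. The saddle point and the minima on both sides were optimised at B3LYP-D3(BJ)/def2-SVP. Every other level is a single point on those geometries.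

How high is the barrier at that level, and what reaction energy goes with it? How far does each number differ at the other levels?

What follows is electronic energy at B3LYP-D3(BJ)/def2-SVP in the gas phase, with each barrier counted from the complex of the two partners, wherever nothing else is named. The calculation arrives at a barrier of 23.3 kcal/mol at B3LYP-D3(BJ)/def2-SVP in the gas phase, in electronic energy, above the complex of the two partners. The path as a whole carries a reaction energy of -38.7 kcal/mol at B3LYP-D3(BJ)/def2-SVP in the gas phase, in electronic energy, between the minima at the two ends of the path.

The single points can be taken by name, one functional after another and, within a functional, one basis set after another. The step has a barrier of 24.1 kcal/mol at B3LYP/def2-SVP//B3LYP-D3(BJ)/def2-SVP in the gas phase, in electronic energy, above the complex of the two partners, and the path carries a reaction energy of -40.3 kcal/mol at B3LYP/def2-SVP//B3LYP-D3(BJ)/def2-SVP in the gas phase, in electronic energy, between the minima at the two ends of the path. With B3LYP-D3(BJ)/def2-SVP as the reference, B3LYP/def2-SVP//B3LYP-D3(BJ)/def2-SVP moves the barrier, counted from the complex of the two partners, by no more than 0.8 kcal/mol, in electronic energy in the gas phase: the two values count as about the same.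

Another basis set comes in next. On those geometries the step has a barrier of 21.9 kcal/mol at B3LYP-D3(BJ)/6-31G(d)//B3LYP-D3(BJ)/def2-SVP in the gas phase, in electronic energy, above the complex of the two partners, beside a reaction energy of -42.3 kcal/mol at B3LYP-D3(BJ)/6-31G(d)//B3LYP-D3(BJ)/def2-SVP in the gas phase, in electronic energy, between the minima at the two ends of the path. With B3LYP-D3(BJ)/def2-SVP as the reference, B3LYP-D3(BJ)/6-31G(d)//B3LYP-D3(BJ)/def2-SVP gives a barrier, counted from the complex of the two partners, that is 1.4 kcal/mol lower, in electronic energy in the gas phase.

Another functional enters, with another basis set. The step now has a barrier of 27.1 kcal/mol at M06-2X/6-311+G(d,p)//B3LYP-D3(BJ)/def2-SVP in the gas phase, in electronic energy, above the complex of the two partners, and the path carries a reaction energy of -39.3 kcal/mol at M06-2X/6-311+G(d,p)//B3LYP-D3(BJ)/def2-SVP in the gas phase, in electronic energy, between the minima at the two ends of the path. With B3LYP-D3(BJ)/def2-SVP as the reference, M06-2X/6-311+G(d,p)//B3LYP-D3(BJ)/def2-SVP gives a barrier, counted from the complex of the two partners, that is 3.8 kcal/mol higher, in electronic energy in the gas phase.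

A further functional appears, on the basis set of the optimisation. On the same geometries the step has a barrier of 26.7 kcal/mol at ωB97X-D/def2-SVP//B3LYP-D3(BJ)/def2-SVP in the gas phase, in electronic energy, above the complex of the two partners, beside a reaction energy of -45.2 kcal/mol at ωB97X-D/def2-SVP//B3LYP-D3(BJ)/def2-SVP in the gas phase, in electronic energy, between the minima at the two ends of the path. With B3LYP-D3(BJ)/def2-SVP as the reference, ωB97X-D/def2-SVP//B3LYP-D3(BJ)/def2-SVP gives a barrier, counted from the complex of the two partners, that is 3.4 kcal/mol higher, in electronic energy in the gas phase.

The last single point keeps that functional and changes the basis set. The step has a barrier of 28.6 kcal/mol at ωB97X-D/def2-TZVP//B3LYP-D3(BJ)/def2-SVP in the gas phase, in electronic energy, above the complex of the two partners, and the path carries a reaction energy of -41.6 kcal/mol at ωB97X-D/def2-TZVP//B3LYP-D3(BJ)/def2-SVP in the gas phase, in electronic energy, between the minima at the two ends of the path. With B3LYP-D3(BJ)/def2-SVP as the reference, ωB97X-D/def2-TZVP//B3LYP-D3(BJ)/def2-SVP gives a barrier, counted from the complex of the two partners, that is 5.3 kcal/mol higher, in electronic energy in the gas phase.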